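Which bonds have to be made and broken in `c1cc([C:2]([CH2:1][CH2:8][CH:4]=[CH2:5])=[CH2:6])ccn1>>c1cc([C:2](=[CH2:1])[CH2:6][CH2:5][CH:4]=[CH2:8])ccn1`, and what becomes of the others around C5-C6 and C8-C1?

The step drawn here, read from left to right, is a Cope rearrangement.

The bond to make is C5-C6, between the two terminal methylene carbons of the chain, and the bond to break is C8-C1, the single bond in the middle of that chain. Look now at the reactant. It is an open chain of six carbons, running C6, C2, C1, C8, C4, C5, with a double bond at each end: C2-C6 at one end and C5-C4 at the other. Between them stand C1 and C8, two methylene carbons. C6 and C5 each carry two hydrogens, and C4 carries one hydrogen. The one substituent on the chain stands at C2: a pyridine ring, attached through the ring carbon opposite its nitrogen. No bond of that six-membered ring is among those that change.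

Four other bonds change their order. C5-C4 drops to a single bond, and C2-C6 drops to a single bond. C4-C8 rises to a double bond, and C1-C2 rises to a double bond. At the saddle point the reacting atoms form a ring of six atoms, in the shape of a boat.

In the product, C1 and C8 are the terminal methylene carbons, joined by the new bond C5-C6 are two methylene carbons in the middle of the chain, and C2 bears the pyridine ring. Read without its labels, the product's SMILES is that of the reactant.

Counted from the reactant at its lowest located minimum: electronic energies, gas phase, geometries from B3LYP-D3(BJ)/def2-SVP throughout. Between B3LYP-D3(BJ)/def2-SVP and B3LYP-D3(BJ)/def2-TZVP this step's barrier moves by -0.5 kcal/mol: from 37.5 kcal/mol to 37.0 kcal/mol. The 506 steps of its class computed alike show -0.3 kcal/mol in the median for that change, eight of ten between -1.0 kcal/mol and +0.7 kcal/mol: this step lies inside that span. Between B3LYP-D3(BJ)/def2-SVP and B3LYP-D3(BJ)/def2-TZVP the class's median move is small, -0.3 kcal/mol: on a next step of this class computed alike it is the allowance that counts: 1.0 kcal/mol around the barrier at B3LYP-D3(BJ)/def2-SVP with the median added, as in eight of ten or more of these steps. Tried on this step: 37.2 kcal/mol expected, 37.0 kcal/mol found at B3LYP-D3(BJ)/def2-TZVP: off by 0.2 kcal/mol, inside the allowance.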